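`CO[C:3]1=[CH:6][CH:2]=[CH:1]C1.CC(=O)OC[CH:9]=[O:8]`

Let us stand at the board and look at one position only: C3 of the diene ring, the carbon whose group we swap from member to member. Five groups go there: methoxy, ethyl, chloro, methoxycarbonyl and methyl. The partner is the same aldehyde in every case, `CC(=O)OC[CH:9]=[O:8]`, and its C9 carries the acetoxymethyl group.

We draw the methoxy member in full, with labels on the reacting atoms: `CO[C:3]1=[CH:6][CH:2]=[CH:1]C1.CC(=O)OC[CH:9]=[O:8]>>CO[C@@:3]12C[C@@H:1]([CH:2]=[CH:6]1)[O:8][C@H:9]2COC(C)=O`. The diene ring has five atoms: C3, C6, C2, C1 and an unlabelled methylene carbon. Its double bonds are C3-C6 and C2-C1, joined by the single bond C6-C2. The aldehyde brings the double bond C9-O8.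

Two bonds form. C3-C9 joins the ring carbon to the aldehyde carbon, and C1-O8 joins the other end of the diene to the aldehyde oxygen. No bond breaks as drawn. C9-O8 drops to a single bond, C3-C6 drops to a single bond, C2-C1 drops to a single bond, and C6-C2 rises to a double bond. The product is bicyclic: C3 and C1 are now linked by three bridges, namely the methylene carbon, then C6 and C2, then C9 and O8. In it, C3 holds the varied group and has bonds to C9, C6 and the methylene carbon. At the transition state the reacting atoms C3, C6, C2, C1, O8 and C9 form a ring of six atoms, in each of the five members.

What differs, as drawn? The varied group stands directly on a reacting atom, the one that takes up C9. Sorted by the atom that each group puts on C3, the members fall into four sets. The ethyl and methyl members attach through a saturated carbon, and their two groups differ by one methylene unit. The methoxycarbonyl member attaches through a carbonyl carbon, as its diene `COC(=O)C1=CC=CC1` shows. The methoxy member attaches through oxygen, and the chloro member, with its diene `ClC1=CC=CC1`, through chlorine.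

Two questions are open. How high is the barrier in each member? What else changes from member to member along with it?

What follows is electronic energy at ωB97M-V/def2-TZVP on geometries from B3LYP-D3(BJ)/def2-SVP in the gas phase, with each barrier counted from the separated molecules, wherever nothing else is named.

We take the oxygen-bearing member and one of the carbon-bearing members side by side: the barrier in electronic energy above the separated molecules at ωB97M-V/def2-TZVP//B3LYP-D3(BJ)/def2-SVP in the gas phase for the methoxy member, 19.6 kcal/mol, is higher than that for the ethyl member, 18.1 kcal/mol. Now the chloro and methoxycarbonyl members: the barrier in electronic energy above the separated molecules at ωB97M-V/def2-TZVP//B3LYP-D3(BJ)/def2-SVP in the gas phase for the chloro member, 17.2 kcal/mol, and that for the methoxycarbonyl member, 16.9 kcal/mol, are about the same. The remaining group brings us to a barrier for the methyl member of 18.6 kcal/mol in electronic energy above the separated molecules at ωB97M-V/def2-TZVP//B3LYP-D3(BJ)/def2-SVP in the gas phase. Across the five, the calculation finds a range of 2.7 kcal/mol between the lowest and the highest value of the barrier in electronic energy above the separated molecules at ωB97M-V/def2-TZVP//B3LYP-D3(BJ)/def2-SVP in the gas phase in the series. Beside it on the board we write a range of 3.6 kcal/mol between the lowest and the highest value of the barrier in electronic energy above the separated molecules at B3LYP-D3(BJ)/def2-SVP in the gas phase in the series.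

Now the reaction energies. In rising order of the reaction energy in electronic energy between the separate, relaxed molecules of the two sides at ωB97M-V/def2-TZVP//B3LYP-D3(BJ)/def2-SVP in the gas phase: the chloro member, -14.9 kcal/mol; the ethyl member, -13.3 kcal/mol, and the methyl member, -13.2 kcal/mol, about the same; the methoxycarbonyl member, -12.0 kcal/mol; the methoxy member, -10.1 kcal/mol.

Does the reaction energy go along with the barrier here?

Among the five members, in four of the six pairs that differ in both, the lower barrier in electronic energy above the separated molecules at ωB97M-V/def2-TZVP//B3LYP-D3(BJ)/def2-SVP in the gas phase goes with the lower reaction energy between the separate, relaxed molecules of the two sides, in the other two with the higher: the two do not go one way together.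

Now we look at the two new bonds at the saddle point. By bond order is meant the Wiberg bond order in the IAO basis, at B3LYP-D3(BJ)/def2-SVP. Where on the path does that saddle point stand? The transition state is central in all five members.

Take the methoxycarbonyl member and ask how far each new bond has come. C3-C9 has made 51% of its change in bond order at the transition state of the methoxycarbonyl member, and C1-O8 has made 45% of its change in bond order. Turning to the methyl member, C3-C9 has made 52% of its change in bond order at the transition state of the methyl member, and C1-O8 has made 38% of its change in bond order.

How evenly do the two new bonds change across all five members? In rising order of the synchronicity at the transition state: the methyl member, 0.84, and the chloro member, 0.85, and the ethyl member, 0.87, and the methoxy member, 0.87, about the same; the methoxycarbonyl member, 0.94.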